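The step as drawn is `CCC/[CH:2]=[N+:5]1\CCC(=O)[N-:4]1.C[N:7]=[CH2:9]>>CCC[C@@H:2]1[N:5]2CCC(=O)[N:4]2[N:7](C)[CH2:9]1`. In the azomethine imine, C2 carries a propyl group and a hydrogen and is doubly bonded to N5, which bears a formal positive charge and a methylene group of the ring. N5 is also bonded to N4, which bears a formal negative charge and a carbonyl group. The azomethine imine thus holds a ring of five atoms. In the imine, N7 carries a methyl group and C9 is a methylene end. Two bonds form, C2-C9 and N4-N7. C2-N5 drops to a single bond, and C9-N7 drops to a single bond. The step drawn here, read from left to right, is a 1,3-dipolar cycloaddition of an azomethine imine to an imine. This way round is one of two ways in which these two partners could add; calculation alone does not settle which way such partners take in an experiment.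

How high is the barrier of this step, and which number does that word mean? In which kind of energy is it stated, and from which starting point is it counted? For the figures that open the account, the level is ωB97M-V/def2-TZVP//B3LYP-D3(BJ)/def2-SVP in the gas phase, the energies are given in electronic energy and a barrier is counted from the separated molecules, unless something else is named. This step's numbers are for its endo transition state. The calculation finds a barrier of 21.2 kcal/mol at ωB97M-V/def2-TZVP//B3LYP-D3(BJ)/def2-SVP in the gas phase, in electronic energy, above the separated molecules. The first correction to the bare value leads to a barrier of 22.9 kcal/mol at ωB97M-V/def2-TZVP//B3LYP-D3(BJ)/def2-SVP in the gas phase, in electronic energy with zero-point energy, above the separated molecules. Next in the series stands a barrier of 22.0 kcal/mol at ωB97M-V/def2-TZVP//B3LYP-D3(BJ)/def2-SVP in the gas phase, in enthalpy, above the separated molecules.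

The free energy of activation is the difference in Gibbs free energy between the transition state and its starting point, the quantity that enters the rate of a step. The harmonic treatment yields a barrier of 36.1 kcal/mol at ωB97M-V/def2-TZVP//B3LYP-D3(BJ)/def2-SVP in the gas phase, in free energy (harmonic, 1 atm), above the separated molecules. The treatment of the low modes comes next, with a barrier of 36.1 kcal/mol at ωB97M-V/def2-TZVP//B3LYP-D3(BJ)/def2-SVP in the gas phase, in free energy (low modes after Grimme, 1 atm), above the separated molecules. The choice of standard state is a further variable of the count, and it brings a barrier of 34.2 kcal/mol at ωB97M-V/def2-TZVP//B3LYP-D3(BJ)/def2-SVP in the gas phase, in free energy (harmonic, 1 M), above the separated molecules. With the low modes treated in the same way, the value is a barrier of 34.2 kcal/mol at ωB97M-V/def2-TZVP//B3LYP-D3(BJ)/def2-SVP in the gas phase, in free energy (low modes after Grimme, 1 M), above the separated molecules.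

From where else can the count start? The two partners also form a complex, and this minimum at the reactant end of the path is a starting point of its own. Counted from there, the calculation has a barrier of 28.8 kcal/mol at ωB97M-V/def2-TZVP//B3LYP-D3(BJ)/def2-SVP in the gas phase, in electronic energy, above the complex of the two partners. The same saddle point also carries a barrier of 33.2 kcal/mol at ωB97M-V/def2-TZVP//B3LYP-D3(BJ)/def2-SVP in the gas phase, in free energy (harmonic, 1 atm), above the complex of the two partners. A separate question concerns the distance between the two starting points. Counted from the complex of the two partners the barrier in electronic energy at B3LYP-D3(BJ)/def2-SVP in the gas phase is 9.6 kcal/mol higher than counted from the separated molecules. The depth of the complex is no sharp number here: in a double-zeta basis close partners borrow each other's basis functions, and that lowers both the complex and the transition state by a few kcal/mol against the separated molecules.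

Where does the step lead? The path has a 0.1 kcal/mol reaction energy at B3LYP-D3(BJ)/def2-SVP in the gas phase, in electronic energy, between the minima at the two ends of the path. It also has a -3.2 kcal/mol reaction energy at ωB97M-V/def2-TZVP//B3LYP-D3(BJ)/def2-SVP in the gas phase, in electronic energy, between the minima at the two ends of the path.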